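`C[BH-:3](C)[O+:5]=[CH:8]Cc1ccc(F)cc1`

Two methyl groups, the hydrogen H3 and the oxygen O5 sit on boron B3 in the reaction as drawn, `C[BH-:3](C)[O+:5]=[CH:8]Cc1ccc(F)cc1>>C[B:3](C)[O:5][CH2:8]Cc1ccc(F)cc1`. O5 is joined to C8 by a double bond, and C8 bears one hydrogen of its own and a methylene group linked to a benzene ring. That ring is six-membered and carries a fluorine atom para to the methylene group. As drawn, from left to right, this step is a hydride shift from boron to carbon in the Lewis adduct of a borane and a carbonyl compound.

Where do the formal charges stand in the reactant? B3 carries a formal negative charge. O5, with its double bond to C8 and its single bond to B3, carries a formal positive charge. The two charges sit on neighbouring atoms, and the molecule as a whole is neutral.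

Which bonds have to change? B3 and C8 are both bonded to O5, and H3 passes from the one to the other. The B3-H3 bond breaks and the H3-C8 bond forms. C8-O5 drops to a single bond. B3-O5 is a single line on both sides of the drawing. The bonds to the two methyl groups on B3, to the hydrogen on C8 and to the methylene group appear unchanged on both sides, and so does the fluorinated ring.

What is new in the product? In `C[B:3](C)[O:5][CH2:8]Cc1ccc(F)cc1`, C8 is a saturated carbon bearing two hydrogens, the methylene group and O5. B3 bears the two methyl groups and O5, and neither B3 nor O5 carries a formal charge.

On geometries from B3LYP-D3(BJ)/def2-SVP throughout: electronic energies in the gas phase, with barriers from the reactant at its lowest located minimum. This step's barrier is 10.5 kcal/mol at M06-2X/def2-TZVP and 10.2 kcal/mol at ωB97M-V/def2-TZVP: it moves by -0.3 kcal/mol. Eight of ten of the 120 steps of its class computed alike show a move between -0.3 kcal/mol and +0.4 kcal/mol, with a median of 0.0 kcal/mol: this step lies at the lower edge of that span. A small median move, 0.0 kcal/mol: what counts on a next step of this class computed alike is the allowance, 0.4 kcal/mol around the barrier at M06-2X/def2-TZVP with the median added: it held in eight of ten or more of these steps. For this step too the sum came within the allowance: 10.5 kcal/mol, 0.3 kcal/mol from its barrier at ωB97M-V/def2-TZVP; taken as it is, the barrier at M06-2X/def2-TZVP misses that at ωB97M-V/def2-TZVP by 0.3 kcal/mol; this step is one of the 120 steps counted.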